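Every path here starts from the same two molecules, `C[C:4](=[O:3])/[CH:6]=[CH:7]/Cl` and `C/[CH:8]=[CH:9]\c1cc(F)cc(F)c1`. The ketone has double bonds at C4-O3 and C7-C6 and carries chlorine on C7. The other molecule has its double bond at C8-C9, with a methyl group on C8 and a difluorophenyl ring on C9. What has to be known at the outset is which carbon of that double bond meets which end of the ketone, and the drawings allow two answers. In one, `C[C:4](=[O:3])/[CH:6]=[CH:7]/Cl.C/[CH:8]=[CH:9]\c1cc(F)cc(F)c1>>C[C:4]1=[CH:6][C@H:7](Cl)[C@@H:8](C)[C@@H:9](c2cc(F)cc(F)c2)[O:3]1`, C7-C8 forms and O3-C9 forms; this is path 2, and path 1 makes the same two bonds. In the other, `C[C:4](=[O:3])/[CH:6]=[CH:7]/Cl.C/[CH:8]=[CH:9]\c1cc(F)cc(F)c1>>C[C:4]1=[CH:6][C@H:7](Cl)[C@H:9](c2cc(F)cc(F)c2)[C@H:8](C)[O:3]1`, C7-C9 forms and O3-C8 forms; this is path 3, and path 4 makes the same two bonds. Whichever pairing applies, C4-O3 drops to a single bond, C6-C4 rises to a double bond, C7-C6 drops to a single bond, and C8-C9 drops to a single bond too. Within a pairing the bonds give no distinction, and a name has to do the work: path 2 goes exo and path 1 endo, path 3 goes endo and path 4 exo. The drawn products of paths 2 and 1, `C[C:4]1=[CH:6][C@H:7](Cl)[C@@H:8](C)[C@@H:9](c2cc(F)cc(F)c2)[O:3]1` and `C[C:4]1=[CH:6][C@@H:7](Cl)[C@@H:8](C)[C@@H:9](c2cc(F)cc(F)c2)[O:3]1`, differ in the configuration at C7.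

So two questions stand open. Does the choice of pairing show up in the barrier? Does the choice between endo and exo? A sceptic wants the saddle points in hand ahead of any energy. Bond orders are Wiberg bond orders in the IAO basis and charges are IAO charges, at B3LYP-D3(BJ)/def2-SVP.

Path 2 is the place to begin. What separates the reacting atoms there? The optimised structure has 2.06 Å for C7-C8 and 2.10 Å for O3-C9 at the transition state of path 2. Turning to the other pairing of carbons, path 3 brings 2.13 Å for C7-C9 and 2.00 Å for O3-C8 at the transition state of path 3. Path 1 keeps the pairing of path 2 and goes endo, and its geometry comes out at 1.96 Å for C7-C8 and 2.23 Å for O3-C9 at the transition state of path 1. Which new bond has come further in that structure? At the transition state of path 1, O3-C9 is less advanced than C7-C8. Path 4 keeps the pairing of path 3 and goes exo, with 2.13 Å for C7-C9 and 1.98 Å for O3-C8 at the transition state of path 4. The same question applies here, and C7-C9 and O3-C8 are about equally far along at the transition state of path 4. Where does each saddle point stand along its path? The transition state is central in all four paths.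

What charge does the alkene carbon carry that meets the oxygen? Path 2 shows C9 with a charge of -0.01 e at the transition state of path 2, and path 3 shows C8 with a charge of 0.03 e at the transition state of path 3. Paths 1 and 4 come to C9 with a charge of -0.02 e at the transition state of path 1 and C8 with a charge of 0.03 e at the transition state of path 4.

How high does each of the four saddle points stand? Unless the sentence names something else, read every energy as electronic energy at ωB97M-V/def2-TZVP on geometries from B3LYP-D3(BJ)/def2-SVP in the gas phase and every barrier as measured from the separated molecules. The calculation comes to a barrier on path 2 of 27.7 kcal/mol in electronic energy above the separated molecules at ωB97M-V/def2-TZVP//B3LYP-D3(BJ)/def2-SVP in the gas phase. With the other pairing there is a barrier on path 3 of 23.9 kcal/mol in electronic energy above the separated molecules at ωB97M-V/def2-TZVP//B3LYP-D3(BJ)/def2-SVP in the gas phase. Next comes a barrier on path 1 of 25.0 kcal/mol in electronic energy above the separated molecules at ωB97M-V/def2-TZVP//B3LYP-D3(BJ)/def2-SVP in the gas phase. Then comes a barrier on path 4 of 24.7 kcal/mol in electronic energy above the separated molecules at ωB97M-V/def2-TZVP//B3LYP-D3(BJ)/def2-SVP in the gas phase.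

Can paths 3 and 4 be told apart on these figures? The barrier in electronic energy above the separated molecules at ωB97M-V/def2-TZVP//B3LYP-D3(BJ)/def2-SVP in the gas phase of path 4 and that of path 3 lie 0.8 kcal/mol apart, which counts as about the same. Path 3 and path 4 lie too close to name a winner. And paths 1 and 4, which differ in both pairing and name? The barrier in electronic energy above the separated molecules at ωB97M-V/def2-TZVP//B3LYP-D3(BJ)/def2-SVP in the gas phase on path 1, 25.0 kcal/mol, and that on path 4, 24.7 kcal/mol, are about the same. Which barrier stands at the top of the four? The highest barrier in electronic energy above the separated molecules at ωB97M-V/def2-TZVP//B3LYP-D3(BJ)/def2-SVP in the gas phase in the series is 27.7 kcal/mol, on path 2.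

What reaction energy does each path come to? In rising order of the reaction energy in electronic energy between the separate, relaxed molecules of the two sides at ωB97M-V/def2-TZVP//B3LYP-D3(BJ)/def2-SVP in the gas phase: path 4, -34.1 kcal/mol, and path 2, -34.0 kcal/mol, about the same; path 3, -31.6 kcal/mol; path 1, -30.1 kcal/mol. Does the reaction energy go along with the barrier here? Among the four paths, in two of the three pairs that differ in both, the lower barrier in electronic energy above the separated molecules at ωB97M-V/def2-TZVP//B3LYP-D3(BJ)/def2-SVP in the gas phase goes with the higher reaction energy between the separate, relaxed molecules of the two sides, in the other one with the lower: the two do not go one way together; in one further pair the barrier differs though the reaction energy does not.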